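The structures as drawn, `Fc1ccc(/[C:10]([CH:1]=[CH2:5])=[CH:2]/[CH:4]=[CH:8]\[CH3:6])cc1>>Fc1ccc([C:10](=[CH:1]/[CH3:5])/[CH:2]=[CH:4]\[CH:8]=[CH2:6])cc1`, put a methyl carbon, C6, at one end of a conjugated chain and a methylene end, C5, at the other. C10, joined to C1 and C2, carries the fluorophenyl group, and C5 belongs to the vinyl group on C10. The H6-C6 bond breaks and the H6-C5 bond forms. C6-C8, C4-C2 and C10-C1 each rise to a double bond, while C8-C4, C2-C10 and C1-C5 each drop to a single bond.

As drawn, from left to right, this step is a [1,7]-sigmatropic hydrogen shift.

The forecaster judged the shift to be intrinsically fairly facile. The forecaster reasoned that the cis arrangement in the reactant should let the methyl hydrogens reach the far end of the chain without much distortion. It thought the fluorophenyl group on C10 would give slight extra stabilization to the delocalized transition structure, and it expected the helical twist to cost some conjugation. For the overall step, the forecaster reasoned that both sides would be linear trienes with matching sets of double bonds, so the reaction energy should lie close to zero. It expected the product to lie slightly downhill, since the ethylidene unit on the aryl-bearing carbon should stabilize it a little more than a bare vinyl.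

Turning to energies, what follows is electronic energy at ωB97M-V/def2-TZVP on geometries from B3LYP-D3(BJ)/def2-SVP in the gas phase wherever nothing else is named, with each barrier counted from the reactant at its lowest located minimum. The calculation arrives at a barrier in electronic energy above the reactant at its lowest located minimum at ωB97M-V/def2-TZVP//B3LYP-D3(BJ)/def2-SVP in the gas phase that comes to 27.8 kcal/mol. The blind forecast of 24.0 kcal/mol for the barrier in electronic energy above the reactant at its lowest located minimum at ωB97M-V/def2-TZVP//B3LYP-D3(BJ)/def2-SVP in the gas phase lies 3.8 kcal/mol under the calculated value.

The path also begins from a minimum of its own at the reactant end. From that starting point the count gives a barrier in electronic energy above the minimum at the reactant end of the path at ωB97M-V/def2-TZVP//B3LYP-D3(BJ)/def2-SVP in the gas phase that comes to 23.9 kcal/mol.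

The level of theory is the next thing to vary, with the geometries left as they are. The barrier in electronic energy above the reactant at its lowest located minimum in the gas phase, always with the saddle point and the minima on both sides as optimised at B3LYP-D3(BJ)/def2-SVP, comes to 21.8 kcal/mol at B3LYP-D3(BJ)/def2-SVP, 25.2 kcal/mol at M06-2X/6-31G(d), 21.7 kcal/mol at PBE0-D3(BJ)/def2-TZVP, 25.8 kcal/mol at ωB97X-D/def2-TZVP and 27.8 kcal/mol at ωB97M-V/def2-TZVP. Taking the level of the geometries as reference, going from B3LYP-D3(BJ)/def2-SVP to M06-2X/6-31G(d)//B3LYP-D3(BJ)/def2-SVP, in electronic energy in the gas phase, raises the barrier, counted from the reactant at its lowest located minimum, by 3.4 kcal/mol. On the same reference, going from B3LYP-D3(BJ)/def2-SVP to PBE0-D3(BJ)/def2-TZVP//B3LYP-D3(BJ)/def2-SVP, in electronic energy in the gas phase, moves the barrier, counted from the reactant at its lowest located minimum, by 0.1 kcal/mol, which counts as about the same, and going from B3LYP-D3(BJ)/def2-SVP to ωB97X-D/def2-TZVP//B3LYP-D3(BJ)/def2-SVP, in electronic energy in the gas phase, raises the barrier, counted from the reactant at its lowest located minimum, by 4.0 kcal/mol.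

Continuum media come last. Going from the gas phase to a conductor-like polarizable continuum model of acetonitrile at B3LYP-D3(BJ)/def2-SVP, in electronic energy, moves the barrier, counted from the reactant at its lowest located minimum, by 0.5 kcal/mol, which counts as about the same, and going from the gas phase to the SMD (solvation model based on density) continuum model of acetonitrile at B3LYP-D3(BJ)/def2-SVP, in electronic energy, moves the barrier, counted from the reactant at its lowest located minimum, by 0.3 kcal/mol, which counts as about the same. Next, going from the gas phase to a conductor-like polarizable continuum model of toluene at B3LYP-D3(BJ)/def2-SVP, in electronic energy, moves the barrier, counted from the reactant at its lowest located minimum, by 0.3 kcal/mol, which counts as about the same, and going from the gas phase to the SMD (solvation model based on density) continuum model of toluene at B3LYP-D3(BJ)/def2-SVP, in electronic energy, moves the barrier, counted from the reactant at its lowest located minimum, by 0.0 kcal/mol, which counts as about the same.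

The step leads to a reaction energy in electronic energy between the minima at the two ends of the path at ωB97M-V/def2-TZVP//B3LYP-D3(BJ)/def2-SVP in the gas phase that comes to 0.1 kcal/mol. The calculation also has a reaction energy in electronic energy between the minima at the two ends of the path at B3LYP-D3(BJ)/def2-SVP in the gas phase that comes to -0.3 kcal/mol. It adds a reaction energy in electronic energy between the separate, relaxed molecules of the two sides at ωB97M-V/def2-TZVP//B3LYP-D3(BJ)/def2-SVP in the gas phase that comes to 1.0 kcal/mol. The blind forecast of -2.0 kcal/mol for the reaction energy in electronic energy between the separate, relaxed molecules of the two sides at ωB97M-V/def2-TZVP//B3LYP-D3(BJ)/def2-SVP in the gas phase lies 3.0 kcal/mol under the calculated value.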